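In `O=C(C(F)(F)F)[C:9]1=[CH:4][CH2:7]O[CH2:6]1>>O=C(C(F)(F)F)[c:9]1[cH:4][cH:7]o[cH:6]1.[H][H]` the bonds to be made and broken are these: H7-H6 forms, H7-C7 breaks and C6-H6 breaks. As drawn, from left to right, this step is a loss of dihydrogen from a five-membered ring (a 1,4-elimination across the ring). The reactant `O=C([C:9]1=[CH:4][CH2:7]O[CH2:6]1)C(F)(F)F` is a dihydrofuran, a five-membered ring of four carbons and one oxygen with one carbon-carbon double bond, C4-C9. The ring runs from the oxygen through C6 to C9, on to C4 and C7, and back to the oxygen. C9 carries a trifluoroacetyl group, whose carbonyl carbon is also bonded to a trifluoromethyl group, and C9 bears no hydrogen. C4 bears one hydrogen. C6 and C7 are the two methylene carbons of the ring, and each is bonded to the ring oxygen. C6 bears H6 and a second hydrogen, and its other ring neighbour is C9. C7 bears H7 and a second hydrogen, and its other ring neighbour is C4. H7 and H6 therefore stand on different carbons, with the ring oxygen between those carbons. As drawn, the bonds to the ring oxygen stay single on both sides of the reaction. The product `O=C([c:9]1[cH:4][cH:7]o[cH:6]1)C(F)(F)F` is a furan that keeps the trifluoroacetyl group on C9, and H7 and H6 leave as dihydrogen, `[H][H]`. C7-C4 rises to a double bond and C9-C6 rises to a double bond, while C4-C9 drops to a single bond. C6 and C7 now bear one hydrogen each. Geometries from B3LYP-D3(BJ)/def2-SVP; on them electronic energies in the gas phase, barriers from the reactant at its lowest located minimum. This step's barrier is 50.8 kcal/mol at B3LYP-D3(BJ)/def2-SVP and 52.7 kcal/mol at B3LYP-D3(BJ)/def2-TZVP: it moves by +1.9 kcal/mol. For that change the class's median is +0.9 kcal/mol over 149 steps computed alike; eight of ten lie between +0.3 kcal/mol and +1.7 kcal/mol; this step lies over the upper end of that span. For a next step of this class computed alike: add the class's median to the barrier at B3LYP-D3(BJ)/def2-SVP and allow for 0.8 kcal/mol: so near the sum came to the barrier at B3LYP-D3(BJ)/def2-TZVP in eight of ten or more of these steps. For this step the sum did not come within the allowance: 51.7 kcal/mol, 1.0 kcal/mol from its barrier at B3LYP-D3(BJ)/def2-TZVP.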